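A: How high is the barrier of `Fc1ccc([N:6]=[N+:8]=[N-:5])cc1.C[C:3]#[C:9]C(F)F>>C[c:3]1[n:5][n:8][n:6](-c2ccc(F)cc2)[c:9]1C(F)F`, and how far does that number differ from level to level?

B: Start with the bonds. Two have to be made, N6-C9 and N5-C3, and nothing has to be broken outright. Now look at where the atoms sit. N6 is the azide nitrogen that carries the fluorinated benzene ring, N8 is the central nitrogen and N5 is the terminal one. In the alkyne, C3 bears the methyl group and C9 bears the difluoromethyl group. N8-N5 and C9-C3 remain as bonds in the product. The product carries a new five-membered ring. The step drawn here, read from left to right, is a 1,3-dipolar cycloaddition of an azide to an alkyne.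

Two questions are open now. How high does the saddle point lie, and what does each level give for it? For the energies, the level is B3LYP-D3(BJ)/def2-SVP in the gas phase, the energies are given in electronic energy and a barrier is counted from the complex of the two partners, unless something else is named. The saddle point and the minima on both sides were optimised at B3LYP-D3(BJ)/def2-SVP, and each other level here is a single point on those geometries.

For this step the calculation gives a 20.8 kcal/mol barrier at B3LYP-D3(BJ)/def2-SVP in the gas phase, in electronic energy, above the complex of the two partners. The path as a whole comes out with a reaction energy of -61.8 kcal/mol at B3LYP-D3(BJ)/def2-SVP in the gas phase, in electronic energy, between the minima at the two ends of the path.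

Now take the other levels one at a time, beginning with B3LYP/6-31G(d). There the step shows a 19.3 kcal/mol barrier at B3LYP/6-31G(d)//B3LYP-D3(BJ)/def2-SVP in the gas phase, in electronic energy, above the complex of the two partners. The same single point yields a reaction energy of -63.0 kcal/mol at B3LYP/6-31G(d)//B3LYP-D3(BJ)/def2-SVP in the gas phase, in electronic energy, between the minima at the two ends of the path. With B3LYP-D3(BJ)/def2-SVP as the reference, B3LYP/6-31G(d)//B3LYP-D3(BJ)/def2-SVP gives a barrier, counted from the complex of the two partners, that is 1.5 kcal/mol lower, in electronic energy in the gas phase.

Then comes B3LYP-D3(BJ)/6-31G(d), with the same basis set. For the azide and the alkyne we now have a 19.1 kcal/mol barrier at B3LYP-D3(BJ)/6-31G(d)//B3LYP-D3(BJ)/def2-SVP in the gas phase, in electronic energy, above the complex of the two partners. Beside it stands a reaction energy of -63.8 kcal/mol at B3LYP-D3(BJ)/6-31G(d)//B3LYP-D3(BJ)/def2-SVP in the gas phase, in electronic energy, between the minima at the two ends of the path. With B3LYP-D3(BJ)/def2-SVP as the reference, B3LYP-D3(BJ)/6-31G(d)//B3LYP-D3(BJ)/def2-SVP gives a barrier, counted from the complex of the two partners, that is 1.7 kcal/mol lower, in electronic energy in the gas phase.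

Another functional on that basis set is M06-2X/6-31G(d). This single point delivers a 23.5 kcal/mol barrier at M06-2X/6-31G(d)//B3LYP-D3(BJ)/def2-SVP in the gas phase, in electronic energy, above the complex of the two partners. For the whole path it has a reaction energy of -68.5 kcal/mol at M06-2X/6-31G(d)//B3LYP-D3(BJ)/def2-SVP in the gas phase, in electronic energy, between the minima at the two ends of the path. With B3LYP-D3(BJ)/def2-SVP as the reference, M06-2X/6-31G(d)//B3LYP-D3(BJ)/def2-SVP gives a barrier, counted from the complex of the two partners, that is 2.7 kcal/mol higher, in electronic energy in the gas phase.

The remaining two levels share one functional across two basis sets: ωB97X-D/def2-SVP and ωB97X-D/def2-TZVP. The first of them puts the saddle point at a 24.5 kcal/mol barrier at ωB97X-D/def2-SVP//B3LYP-D3(BJ)/def2-SVP in the gas phase, in electronic energy, above the complex of the two partners. With it comes a reaction energy of -69.2 kcal/mol at ωB97X-D/def2-SVP//B3LYP-D3(BJ)/def2-SVP in the gas phase, in electronic energy, between the minima at the two ends of the path. With B3LYP-D3(BJ)/def2-SVP as the reference, ωB97X-D/def2-SVP//B3LYP-D3(BJ)/def2-SVP gives a barrier, counted from the complex of the two partners, that is 3.7 kcal/mol higher, in electronic energy in the gas phase.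

The second of them has a 26.6 kcal/mol barrier at ωB97X-D/def2-TZVP//B3LYP-D3(BJ)/def2-SVP in the gas phase, in electronic energy, above the complex of the two partners. Its figure for the whole path is a reaction energy of -63.0 kcal/mol at ωB97X-D/def2-TZVP//B3LYP-D3(BJ)/def2-SVP in the gas phase, in electronic energy, between the minima at the two ends of the path. With B3LYP-D3(BJ)/def2-SVP as the reference, ωB97X-D/def2-TZVP//B3LYP-D3(BJ)/def2-SVP gives a barrier, counted from the complex of the two partners, that is 5.8 kcal/mol higher, in electronic energy in the gas phase.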